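In `C[C:7](=[O:1])[C:2](C(F)(F)F)=[C:9]=[O:4].FC(F)(F)[CH:5]=[O:6]>>C[C:7]1=[C:2](C(F)(F)F)[C:9](=[O:4])[O:6][C@@H:5](C(F)(F)F)[O:1]1`, C2 carries a trifluoromethyl group and stands between C7, which bears a methyl group and O1, and the ketene carbon C9, which bears O4. The aldehyde carbon C5 carries a trifluoromethyl group of its own, a hydrogen and O6. As drawn, from left to right, this step is a [4+2] cycloaddition of an alpha-oxoketene with a carbonyl compound to a 1,3-dioxin-4-one. O1-C5 forms and C9-O6 forms. O1-C7 drops to a single bond, C2-C9 drops to a single bond, C5-O6 drops to a single bond, and C7-C2 gains double-bond character. The drawn product holds a six-membered ring.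

From the structures one would expect C9 to be strongly electrophilic, the more so with the trifluoromethyl group on C2. O6 should attack it readily. The forecaster reasoned that in-plane lone pairs would let this approach proceed with little distortion. C5 should likewise be highly electrophilic, with a weak carbonyl pi bond. The forecaster concluded that these features would keep the barrier above the separated molecules down. The forecaster reasoned that the ketene cumulene and the aldehyde pi bond would be converted into single bonds. It judged that two oxygen substituents would strongly stabilise the acetal carbon C5. Lost conjugation should stand against this, but the net change should be clearly downhill.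

Turning to the calculation, the level is ωB97M-V/def2-TZVP//B3LYP-D3(BJ)/def2-SVP in the gas phase and the energies are given in electronic energy, unless something else is named; a barrier is counted from the separated molecules. The climb to the saddle point comes out as a barrier in electronic energy above the separated molecules at ωB97M-V/def2-TZVP//B3LYP-D3(BJ)/def2-SVP in the gas phase that comes to 3.7 kcal/mol. The blind forecast of 8.0 kcal/mol for the barrier in electronic energy above the separated molecules at ωB97M-V/def2-TZVP//B3LYP-D3(BJ)/def2-SVP in the gas phase lies 4.3 kcal/mol over the calculated value.

This is one of several correct numbers for one and the same saddle point. Zero-point energy enters with a barrier in electronic energy with zero-point energy above the separated molecules at ωB97M-V/def2-TZVP//B3LYP-D3(BJ)/def2-SVP in the gas phase that comes to 5.3 kcal/mol. The enthalpy of activation is the enthalpy difference between the transition state and the starting point, which adds thermal energy and the pressure-volume term to the electronic energy with zero-point energy. For this kind of energy the calculation has a barrier in enthalpy above the separated molecules at ωB97M-V/def2-TZVP//B3LYP-D3(BJ)/def2-SVP in the gas phase that comes to 4.6 kcal/mol. The free-energy count opens with a barrier in free energy (harmonic, 1 atm) above the separated molecules at ωB97M-V/def2-TZVP//B3LYP-D3(BJ)/def2-SVP in the gas phase that comes to 19.1 kcal/mol. Treating the low modes after Grimme yields a barrier in free energy (low modes after Grimme, 1 atm) above the separated molecules at ωB97M-V/def2-TZVP//B3LYP-D3(BJ)/def2-SVP in the gas phase that comes to 19.9 kcal/mol. A change of standard state brings a barrier in free energy (harmonic, 1 M) above the separated molecules at ωB97M-V/def2-TZVP//B3LYP-D3(BJ)/def2-SVP in the gas phase that comes to 17.2 kcal/mol and a barrier in free energy (low modes after Grimme, 1 M) above the separated molecules at ωB97M-V/def2-TZVP//B3LYP-D3(BJ)/def2-SVP in the gas phase that comes to 18.0 kcal/mol.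

The complex of the two partners is a minimum at the reactant end of the path and offers a second zero. There the calculation shows a barrier in electronic energy above the complex of the two partners at ωB97M-V/def2-TZVP//B3LYP-D3(BJ)/def2-SVP in the gas phase that comes to 9.2 kcal/mol. The same zero yields a barrier in electronic energy with zero-point energy above the complex of the two partners at ωB97M-V/def2-TZVP//B3LYP-D3(BJ)/def2-SVP in the gas phase that comes to 10.1 kcal/mol and a barrier in enthalpy above the complex of the two partners at ωB97M-V/def2-TZVP//B3LYP-D3(BJ)/def2-SVP in the gas phase that comes to 8.8 kcal/mol. Its free-energy count stands at a barrier in free energy (harmonic, 1 atm) above the complex of the two partners at ωB97M-V/def2-TZVP//B3LYP-D3(BJ)/def2-SVP in the gas phase that comes to 12.5 kcal/mol. With the low modes after Grimme it stands at a barrier in free energy (low modes after Grimme, 1 atm) above the complex of the two partners at ωB97M-V/def2-TZVP//B3LYP-D3(BJ)/def2-SVP in the gas phase that comes to 11.8 kcal/mol.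

The path ends with a -25.8 kcal/mol reaction energy in electronic energy between the minima at the two ends of the path at ωB97M-V/def2-TZVP//B3LYP-D3(BJ)/def2-SVP in the gas phase. The same two minima show a -25.9 kcal/mol reaction energy in electronic energy between the minima at the two ends of the path at B3LYP-D3(BJ)/def2-SVP in the gas phase. The two sides show a -32.7 kcal/mol reaction energy in electronic energy between the separate, relaxed molecules of the two sides at ωB97M-V/def2-TZVP//B3LYP-D3(BJ)/def2-SVP in the gas phase. The blind forecast of -26.0 kcal/mol for the reaction energy in electronic energy between the separate, relaxed molecules of the two sides at ωB97M-V/def2-TZVP//B3LYP-D3(BJ)/def2-SVP in the gas phase lies 6.7 kcal/mol over the calculated value.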